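Let us write the step on the board and read the groups around its reacting atoms: `[C@:1]1([O:3][C:5](C)=[O:6])(C(C)=C([C@](O)(CCC(OC)=O)O1)C(=O)OC)[CH2:7]CC>>C(CC(=O)OC)[C@]1(C(=C(C)/[C:1](O1)=[CH:7]\CC)C(OC)=O)O.[O:3]=[C:5](C)[OH:6]`. C1 is a ring carbon: it bears the ring oxygen, the acetate through O3 and a propyl chain through C7, and its remaining ring neighbour is an alkene carbon with a methyl group. C7 carries H7 and one more hydrogen. In the acetate, O3 is joined to C5 by a single bond, and O6 is the carbonyl oxygen on C5. The ring has five atoms, one of them oxygen, and elsewhere on it stand a hydroxyl group and two substituents with ester groups.

Read left to right, the step is a loss of acetic acid from an acetate.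

On the drawing, O6-H7 forms, and C1-O3 and C7-H7 break. C7-C1 becomes double, O3-C5 becomes a double bond, and C5-O6 drops to a single bond. How long are the three bonds at the transition state? How high does the barrier lie, and where do the products lie?

We begin with the two bonds that break: the optimised structure shows C1-O3 measuring 1.45 Å at the path's start and C7-H7 at 1.09 Å in the path's first minimum. Next to those stand lengths of 1.62 Å for O6-H7 and 2.74 Å for C1-O3 and 1.17 Å for C7-H7 in the transition structure. For comparison, the acid has O6-H7 measuring 0.98 Å at the end of the path.

Now we turn to the bond orders. Bond orders are Wiberg's, taken from GFN2-xTB. How far has each bond changed at the saddle point? Of the two bonds drawn as breaking, we find a bond order of 0.03 for C1-O3 at the saddle point and a bond order of 0.65 for C7-H7. The new bond carries a bond order of 0.17 for O6-H7. At the acetate carbon C5, the calculation returns a bond order of 1.53 for O3-C5 and a bond order of 1.41 for C5-O6. Between the chain and the ring, there is a bond order of 1.22 for C7-C1.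

That brings us to the energies. Barriers start from the starting minimum, in gas-phase electronic energy. Behind the energies and coordinates stands OrbMol v2 (a neural network potential). The potential mimics ωB97M-V in def2-TZVPD. A small network taught on like steps at the potential's target DFT level adjusted the electronic energies and left the geometries unchanged. For the step as drawn, the computation gives a 33.9 kcal/mol barrier. For the products, we read a reaction energy that comes to 5.0 kcal/mol between the two end minima, where the products stay together as one complex. A single starting conformer stands behind the barrier. Zero-point energy is missing from the electronic energies, and a hydrogen moves in this step.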